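What exactly is "the barrier" of this step, when several numbers for it all seem correct?

Let us start with the drawing: `CO[c:2]1[cH:8][cH:1][cH:9]c(=O)[o:3]1.CS[C:4]#[CH:10]>>CO[C@:2]12[CH:8]=[CH:1][C@H:9](C(=O)[O:3]1)[C:4](SC)=[CH:10]2`. On the left, the methoxy group sits on C2, and C2 is also bonded to the ring oxygen O3 and to C8. At the other end of the carbon stretch C2, C8, C1, C9, the atom C9 stands next to the carbonyl carbon. In the alkyne, the methylthio group sits on C4, while C10 carries a hydrogen. Two bonds form, C9-C4 and C2-C10. C1-C8 rises to a double bond, C8-C2 and C9-C1 drop to single bonds, and C4-C10 drops from a triple to a double bond. On the right, O3 and the carbonyl carbon bridge C2 and C9.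

As drawn, from left to right, this step is a Diels-Alder reaction of a 2-pyrone with an alkyne.

Before any number, here is what a forecaster made of these structures. The forecaster reasoned that the ring would pay for localizing its pi bonds. It expected the alkyne to pay for bending its linear geometry. The forecaster reasoned that new sigma bonds in place of pi bonds should release energy. It expected the lost delocalization and the bridged framework to take back part of that release.

Now we need a convention: the level is ωB97M-V/def2-TZVP//B3LYP-D3(BJ)/def2-SVP in the gas phase and the energies are given in electronic energy, unless something else is named; a barrier is counted from the separated molecules. The saddle point then carries a barrier of 22.0 kcal/mol in electronic energy above the separated molecules at ωB97M-V/def2-TZVP//B3LYP-D3(BJ)/def2-SVP in the gas phase. The blind forecast of 26.0 kcal/mol for the barrier in electronic energy above the separated molecules at ωB97M-V/def2-TZVP//B3LYP-D3(BJ)/def2-SVP in the gas phase lies 4.0 kcal/mol over the calculated value.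

This is one kind of energy among several, so let us walk through the others. Zero-point energy is the vibrational energy that a molecule keeps even in its lowest state. With that term included, the saddle point has a barrier of 22.5 kcal/mol in electronic energy with zero-point energy above the separated molecules at ωB97M-V/def2-TZVP//B3LYP-D3(BJ)/def2-SVP in the gas phase. Enthalpy gives a barrier of 22.1 kcal/mol in enthalpy above the separated molecules at ωB97M-V/def2-TZVP//B3LYP-D3(BJ)/def2-SVP in the gas phase. Next comes free energy, with a barrier of 35.6 kcal/mol in free energy (harmonic, 1 atm) above the separated molecules at ωB97M-V/def2-TZVP//B3LYP-D3(BJ)/def2-SVP in the gas phase. The treatment of the low modes gives a barrier of 36.2 kcal/mol in free energy (low modes after Grimme, 1 atm) above the separated molecules at ωB97M-V/def2-TZVP//B3LYP-D3(BJ)/def2-SVP in the gas phase. A change of standard state gives a barrier of 33.7 kcal/mol in free energy (harmonic, 1 M) above the separated molecules at ωB97M-V/def2-TZVP//B3LYP-D3(BJ)/def2-SVP in the gas phase. Both choices at once give a barrier of 34.3 kcal/mol in free energy (low modes after Grimme, 1 M) above the separated molecules at ωB97M-V/def2-TZVP//B3LYP-D3(BJ)/def2-SVP in the gas phase.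

Every count so far began at the separated molecules. The two partners can also meet in a complex, the minimum at the reactant end of the path, and that minimum is a starting point of its own. From there the calculation has a barrier of 28.7 kcal/mol in electronic energy above the complex of the two partners at ωB97M-V/def2-TZVP//B3LYP-D3(BJ)/def2-SVP in the gas phase. The same saddle point also has a barrier of 31.8 kcal/mol in free energy (harmonic, 1 M) above the complex of the two partners at ωB97M-V/def2-TZVP//B3LYP-D3(BJ)/def2-SVP in the gas phase.

Where does the step lead? The path ends with a reaction energy in electronic energy between the minima at the two ends of the path at ωB97M-V/def2-TZVP//B3LYP-D3(BJ)/def2-SVP in the gas phase that comes to -31.1 kcal/mol. The same two minima show a reaction energy in electronic energy between the minima at the two ends of the path at B3LYP-D3(BJ)/def2-SVP in the gas phase that comes to -25.6 kcal/mol. The two sides show a reaction energy in electronic energy between the separate, relaxed molecules of the two sides at ωB97M-V/def2-TZVP//B3LYP-D3(BJ)/def2-SVP in the gas phase that comes to -37.8 kcal/mol. The blind forecast of -21.0 kcal/mol for the reaction energy in electronic energy between the separate, relaxed molecules of the two sides at ωB97M-V/def2-TZVP//B3LYP-D3(BJ)/def2-SVP in the gas phase lies 16.8 kcal/mol over the calculated value.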